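In `C[N:3](C)[C:5]#N.N/[N:8]=[CH:7]/N>>C[N:3](C)[N:8](N)[CH:7](N)[C:5]#N` the bonds to be made are C5-C7 and N3-N8, the bond to be broken is N3-C5, and C7-N8 drops to a single bond. A class here gathers steps in which the same bonds change; in this step a carbon-carbon bond forms, a nitrogen-nitrogen bond forms, a carbon-nitrogen bond breaks and a carbon-nitrogen double bond becomes a single bond; its fellow members are steps that start from two molecules, from a public data set, recomputed here. The class takes in which changing bonds share an atom and leaves out all else in a structure; in size the members go up to 10 non-hydrogen atoms.

One reactant, dimethylcyanamide, has N3 carrying two methyl groups and the cyano carbon C5, and that carbon is triply bonded to an unlabelled nitrogen. The other reactant has four non-hydrogen atoms in an open chain: an amino group on C7, the double bond between C7 and N8, and a second amino group on N8. C7 also carries one hydrogen. Neither reactant has a ring or a formal charge. The two ends of the double bond are the atoms that receive new partners: C7 takes up the cyano carbon C5, and N8 takes up the dimethylamino nitrogen N3. At the saddle point N3, C5, C7 and N8 form a ring of four atoms. In the product C7 bears the cyano group, its amino group, its hydrogen and N8, and N8 bears N3, C7 and its amino group, so that N3, N8 and that amino nitrogen make a run of three nitrogen atoms.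

Gas phase, electronic energies, barriers from the separated molecules; the geometries come from B3LYP-D3(BJ)/def2-SVP. At B3LYP/def2-SVP this step's barrier is 64.2 kcal/mol, at B3LYP-D3(BJ)/def2-SVP 56.6 kcal/mol: a move by -7.6 kcal/mol. That move has a median of -6.6 kcal/mol in its class (44 steps computed alike) and runs from -7.7 kcal/mol to -5.5 kcal/mol in eight of ten: this step lies inside that span. For a next step of this class computed alike, add the class's median to its barrier at B3LYP/def2-SVP and allow 1.1 kcal/mol either way for the barrier at B3LYP-D3(BJ)/def2-SVP: of the steps counted, eight of ten or more bear that out. Taken as it is, this step's barrier at B3LYP/def2-SVP misses the one at B3LYP-D3(BJ)/def2-SVP by 7.6 kcal/mol; the class's median added gives a sum of 57.6 kcal/mol, 1.0 kcal/mol away: within the allowance. This step belongs to the 44 steps counted.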